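Both reactions start from the ring `O=C1[CH:9]=[CH:3]C(=O)O1`, a five-membered anhydride whose two carbonyl groups sit next to C3 and C9, the carbons of its double bond. The diene is `[CH2:7]=[CH:5]/[CH:4]=[CH:8]/[N+](=O)[O-]` in one member and `[CH2:7]=[CH:5]/[CH:4]=[CH:8]/C` in the other. Its chain runs C8, C4, C5, C7, and the one difference between the two stands on C8: a nitro group in the nitro member, a methyl group in the methyl member.

What must happen can be read off the drawing. C7-C9 and C8-C3 form, C7-C5, C4-C8 and C9-C3 drop to single bonds, and C5-C4 rises to a double bond. A new ring of six atoms closes onto the anhydride. The changed group stands directly on an atom that gains a bond, and C7, at the other end of the diene, carries hydrogen alone.

What should such a group do to the barrier? The forecaster reasoned that the anhydride would draw electrons from the diene through C8 and C7. A methyl group on C8 should act as a mild donor and raise the filled frontier orbital of the diene, and that should improve the match with the empty orbital of the anhydride. A nitro group should pull density out of the diene and lower that orbital, so the gap to the empty orbital should widen. The forecaster thought the charge transfer would then be weak between two electron-poor partners. The forecaster concluded that the methyl diene would have the lower barrier, and it guessed a figure for the gap between the two.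

What follows is electronic energy at ωB97M-V/def2-TZVP on geometries from B3LYP-D3(BJ)/def2-SVP in the gas phase wherever nothing else is named, with each barrier counted from the separated molecules. Turning to the two barriers: the blind forecast that the methyl member would have the lower barrier holds: the barrier in electronic energy above the separated molecules at ωB97M-V/def2-TZVP//B3LYP-D3(BJ)/def2-SVP in the gas phase for the methyl member, 11.1 kcal/mol, is lower than that for the nitro member, 15.8 kcal/mol. The barrier in electronic energy above the separated molecules at ωB97M-V/def2-TZVP//B3LYP-D3(BJ)/def2-SVP in the gas phase of the nitro member lies 4.7 kcal/mol above that of the methyl member. For the size of that gap, the blind forecast of 5.0 kcal/mol for the gap by which the methyl member would lie below the other, both barriers taken in electronic energy above the separated molecules at ωB97M-V/def2-TZVP//B3LYP-D3(BJ)/def2-SVP in the gas phase, came out 0.3 kcal/mol too large, which counts as a hit.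

What do the two transition states look like? The charges are IAO charges and the bond orders are of Wiberg's kind, in the IAO basis, at B3LYP-D3(BJ)/def2-SVP. The transition state is early in both members.

The group stands on C8. The next bonds to ask about are C8-C3 and its partner C7-C9. In the calculation, the two members are about the same in the share of its change in bond order that C7-C9 has made, the share of its change in bond order that C8-C3 has made, the charge on C8 and the charge on C9, all at the transition state. At the transition state of the nitro member, C7-C9 and C8-C3 are about equally far along.

That leaves the two remaining ends of the new bonds. On the anhydride side, the charge on C3 at the transition state of the nitro member, -0.19 e, is more positive than that at the transition state of the methyl member, -0.22 e. On the diene side, the optimised structures have C7 with a charge of -0.22 e at the transition state of the nitro member and C7 with a charge of -0.24 e at the transition state of the methyl member.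

Where does the step end? The reaction energy in electronic energy between the separate, relaxed molecules of the two sides at ωB97M-V/def2-TZVP//B3LYP-D3(BJ)/def2-SVP in the gas phase for the methyl member, -45.3 kcal/mol, and that for the nitro member, -45.5 kcal/mol, are about the same.

One further comparison closes the energies of the pair: in the calculation, the barrier in electronic energy above the separated molecules at B3LYP-D3(BJ)/def2-SVP in the gas phase for the methyl member, 4.1 kcal/mol, is lower than that for the nitro member, 8.6 kcal/mol.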